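Student: How high is the barrier for `C[CH:9]1[NH:1][C:7](=O)[CH:2]1N>>C/[CH:9]=[CH:2]/N.O=[C:7]=[NH:1]`, and what does its transition state look like?

Tutor: Begin with the first thought of a forecaster who had only the structures to go on. The forecaster pictured a small ring falling apart in one concerted motion. Let us read that ring as drawn. It holds four atoms. C9 carries the methyl group, C2 carries the amino group, C7 carries the carbonyl oxygen and N1 carries a hydrogen. The two bonds that must break are C2-C7 and C9-N1. C2-C9 rises to a double bond in `C/C=C/N`, and N1-C7 rises to a double bond in `N=C=O`.

The forecaster reasoned that a cycloreversion of this sort should lack a clean orbital pathway. It argued that the transition state must stretch two sigma bonds at once. It expected the opening of the ring and the new cumulated double bonds to pay back part of that cost. It guessed one figure for the barrier from this balance. The two bonds were expected to stretch unequally. The forecaster reasoned that C9-N1 should be cheap to cleave because the methyl group on C9 could stabilize developing positive charge. It also reasoned that negative charge left on N1 would spread over the neighbouring carbonyl. The forecaster argued that cleaving C2-C7 would be costly because it would leave a carbanion on C2 beside an acylium-like carbon. It thought the amino group on C2 would destabilize that carbanion. The forecaster expected C9-N1 to be clearly longer than C2-C7 at the transition state. It guessed a definite length for each bond. It pictured both bonds partly broken and the new double bond partly formed, and it judged such a transition state central.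

Now we can turn to the calculation. The level is B3LYP-D3(BJ)/def2-SVP in the gas phase and the energies are given in electronic energy, unless something else is named; a barrier is counted from the minimum at the reactant end of the path. How do the two ends of the path compare? The calculation has a reaction energy of 3.7 kcal/mol in electronic energy between the minima at the two ends of the path at B3LYP-D3(BJ)/def2-SVP in the gas phase. Next comes the climb to the saddle point, which has a single imaginary frequency of 588i cm-1. One figure for the climb is a barrier in electronic energy above the minimum at the reactant end of the path at M06-2X/def2-TZVP//B3LYP-D3(BJ)/def2-SVP in the gas phase that comes to 52.3 kcal/mol. Beside it stands a barrier in electronic energy above the minimum at the reactant end of the path at ωB97M-V/def2-TZVP//B3LYP-D3(BJ)/def2-SVP in the gas phase that comes to 52.1 kcal/mol. The figure for the geometry's own level is a barrier in electronic energy above the minimum at the reactant end of the path at B3LYP-D3(BJ)/def2-SVP in the gas phase that comes to 48.6 kcal/mol. The blind forecast of 52.0 kcal/mol for the barrier in electronic energy above the minimum at the reactant end of the path at B3LYP-D3(BJ)/def2-SVP in the gas phase lies 3.4 kcal/mol over the calculated value.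

Let us look at the ring bonds one at a time. The optimised structures show a C2-C7 distance of 1.56 Å at the reactant end of the path and a C2-C7 distance of 1.78 Å at the transition state. The forecast of 1.85 Å for C2-C7 is 0.07 Å longer than the calculated value and counts as a hit. For the opposite ring bond they show a C9-N1 distance of 1.47 Å at the reactant end of the path and a C9-N1 distance of 2.26 Å at the transition state. The forecast of 2.15 Å for C9-N1 is 0.11 Å shorter than the calculated value and counts as a hit.

How far has each bond come at the saddle point? Bond orders are Wiberg bond orders in the IAO basis and charges are IAO charges. The two breaking bonds stand at a C2-C7 bond order of 0.56 at the transition state and a C9-N1 bond order of 0.22. On the way to the new double bonds we find a C2-C9 bond order of 1.25 and an N1-C7 bond order of 1.56. In terms of progress, C2-C7 has made 38% of its change in bond order, and C9-N1 has made 78% of its change in bond order. On average the two breaking bonds stand at 58% of their change in bond order. Along the path C9-N1 changes before C2-C7, and along the path the bonds change in one stage. The blind forecast that the transition state would be central holds: this is a central transition state.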